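The question: which bonds change between the labelled atoms of this step, and what barrier does the calculation give it? In `C[N+:9](=[CH2:8])[C-:4](C(F)(F)F)[C:3](C(F)(F)F)=[O:7]`, C4 bears a trifluoromethyl group and a formal negative charge. Its neighbour N9 bears a methyl group, a formal positive charge and a double bond to the methylene end C8. Its other neighbour, C3, bears a second trifluoromethyl group and a double bond to O7. The product is `C[N:9]1[CH2:8][O:7][C:3](C(F)(F)F)=[C:4]1C(F)(F)F`. As drawn, from left to right, this step is a ring closure of an acyl azomethine ylide to a 4-oxazoline. The new bond is C8-O7, and it closes a five-membered ring of N9, C8, O7, C3 and C4. C3-O7 drops to a single bond. N9-C8 drops to a single bond as well. C4-C3 rises to a double bond. In the product N9 has three single bonds, to the methyl carbon, C8 and C4, and it carries no formal charge. C4 carries none either. O7 has two single bonds, to C8 and C3, and C8 keeps its two hydrogens between N9 and O7. Barriers are told in electronic energy, at B3LYP-D3(BJ)/def2-SVP; barriers are heights above the reactant at its lowest located minimum; the geometries are those optimised in the gas phase, and a solvent model enters by single-point energies on them. For this step a barrier of 5.9 kcal/mol in the gas phase stands beside one of 6.5 kcal/mol in a conductor-like polarizable continuum model of toluene: a change of +0.6 kcal/mol. With 43 steps of this class counted, the shift of the barrier has +0.6 kcal/mol as its median and +0.2 kcal/mol to +1.0 kcal/mol as the span of eight in ten; this step, itself counted, lies within that span. If a further step of this class is in question, the class's rule gives that step's barrier in the conductor-like model of toluene as the one in the gas phase plus 0.6 kcal/mol; the margin on that is 0.4 kcal/mol, the farthest that the span runs from its median; the margin tells how well the one medium's barrier can stand in for the other's, nothing on the continuum model's accuracy; more than half of the median shift is margin here (0.4 kcal/mol of 0.6 kcal/mol): the direction carries to a further step, the size much less so. For the step at hand, 5.9 kcal/mol plus 0.6 kcal/mol gives 6.5 kcal/mol, the very value computed in the conductor-like model of toluene, to the tenth; without the 0.6 kcal/mol of the rule the gap is 0.6 kcal/mol.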